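`COc1ccc([C@H:3]2[CH2:7][CH:4]=[N:6]2)cc1`

A: The bonds at stake are C7-C3, C7-C4, N6-C3 and C4-N6 in `COc1ccc([C@H:3]2[CH2:7][CH:4]=[N:6]2)cc1>>COc1ccc(/[CH:3]=[N:6]\[CH:4]=[CH2:7])cc1`. C7-C3 breaks, C7-C4 rises to a double bond, N6-C3 rises to a double bond, and C4-N6 drops to a single bond.

B: What sits on those atoms?

A: C3 bears one hydrogen and a benzene ring with a methoxy group para to C3. C7 is a methylene, and C4 holds one hydrogen. The reactant as drawn has a four-membered ring of three carbons and one nitrogen. The product is an open chain that runs from C3 through N6 and C4 to C7.

A: The step drawn here, read from left to right, is a four-electron ring opening of a 1-azetine.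

B: Then the open questions. Do the four bonds change in a single stretch of the path, or in separate stages? And how long is C7-C3 at the transition state?

A: Along the path the bonds change in one stage. The path runs from a C7-C3 distance of 1.57 Å at the reactant end of the path to a C7-C3 distance of 2.17 Å at the transition state.

B: Distance covers one bond. How far has each of the four come, and does the transition state stand nearer the ring or the open chain?

A: Charges are IAO charges and bond orders are Wiberg bond orders in the IAO basis, at B3LYP-D3(BJ)/def2-SVP. The two bonds at C7 show a C7-C3 bond order of 0.52 at the transition state and a C7-C4 bond order of 1.32. The two bonds at N6 show an N6-C3 bond order of 1.29 and a C4-N6 bond order of 1.62. C7-C3 stands at 51% of its change in bond order, and this is a central transition state.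

B: Which end of C7-C3 takes up electrons as the bond opens?

A: C7 carries -0.29 e on C7 at the reactant end of the path and -0.36 e on C7 at the transition state. Its partner C3 carries 0.01 e on C3 at the reactant end of the path and 0.06 e on C3 at the transition state.

B: How high is the pass, then?

A: Barriers are counted from the minimum at the reactant end of the path; unless something else is named they are given in electronic energy with zero-point energy, in the gas phase, at B3LYP-D3(BJ)/def2-TZVP//B3LYP-D3(BJ)/def2-SVP. Reaching this saddle point costs a 31.0 kcal/mol barrier in electronic energy with zero-point energy above the minimum at the reactant end of the path at B3LYP-D3(BJ)/def2-TZVP//B3LYP-D3(BJ)/def2-SVP in the gas phase.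

B: And where does the open chain end up?

A: The step ends with a reaction energy in electronic energy with zero-point energy between the minima at the two ends of the path at B3LYP-D3(BJ)/def2-TZVP//B3LYP-D3(BJ)/def2-SVP in the gas phase that comes to -12.6 kcal/mol. For steps of this kind the more reliable ωB97M-V/def2-TZVP puts the reaction energy about 7 kcal/mol higher than B3LYP-D3(BJ)/def2-TZVP does, which would make it about -6 kcal/mol with zero-point energy for this step. For steps of this kind ωB97M-V/def2-TZVP puts the barrier about 5 kcal/mol higher than B3LYP-D3(BJ)/def2-TZVP does.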